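`C/[N+:3]([CH2-:1])=[CH:9]/[C:6](C)=[O:4].C[Se][CH:8]=[CH2:5]>>C[Se][C@@H:8]1[CH2:1][N:3](C)[C@H:9]([C:6](C)=[O:4])[CH2:5]1`

`C/[N+:3]([CH2-:1])=[CH:9]/[C:6](C)=O.C[CH:8]=[CH2:5]>>C[N:3]1[CH2:1][C@@H:8](C)[CH2:5][C@H:9]1[C:6](C)=O`

Taken from left to right as drawn, each of the two reactions is a 1,3-dipolar cycloaddition of an azomethine ylide to an alkene.

One group is changed between the two: the methylseleno member carries a methylseleno group on C8, the methyl member a methyl group on C8. On the left-hand side of each reaction stand two separate molecules. One is the same azomethine ylide in both members: a methylene end C1 with the formal negative charge, then N3 with the formal positive charge and a methyl group, then C9, double-bonded to N3 and bearing an acetyl group through C6. The other is the alkene C5-C8, with C5 a methylene end and C8 the carbon that bears the changed group. On the right-hand side of each reaction stands one molecule, with a five-membered ring that holds one nitrogen. The right-hand side has two bonds that the left-hand side lacks: C9-C5 forms and C1-C8 forms. C5-C8 drops to a single bond. The double bond at N3 is gone, and so are both formal charges. The changed group stands directly on C8 on both sides of the arrow. C8 is itself an atom whose bonds change, and in the ring it is bonded to C1 and C5.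

Reactants and products keep the structures optimised at B3LYP-D3(BJ)/def2-SVP, at whichever level their energy is computed; for both members the reaction energy is taken between the separate, relaxed molecules of the two sides, right-hand side less left-hand side; reaction energies are ranked with their signs, the more negative being the lower, and not ranked at 1.0 kcal/mol or less apart; neither the kind of energy nor the medium changes: each number is an electronic reaction energy in the gas phase.

For the reaction energy at B3LYP/def2-SVP the calculation returns -40.7 kcal/mol for the methylseleno member and -42.6 kcal/mol for the methyl member; the methyl member's reaction energy is the lower of the two, by 1.9 kcal/mol.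

The reaction energies at B3LYP-D3(BJ)/def2-SVP are -50.1 kcal/mol (the methylseleno member) and -50.6 kcal/mol (the methyl member); with a difference of 0.5 kcal/mol no lower member is named.

Subtracting the methylseleno member's reaction energy from the methyl member's gives the energy of a formal exchange: the methyl member's reaction forwards, the methylseleno member's backwards.

As the level changes, the methylseleno member's reaction energy shifts by -9.4 kcal/mol, the methyl member's by -8.0 kcal/mol; that takes the difference from -1.9 kcal/mol to -0.5 kcal/mol: a change of 1.4 kcal/mol.

Within the class (603 counted pairs from 487 reactions), by size, reaction energies shift by 7.7 kcal/mol in the median and differences change by 0.8 kcal/mol; eight in ten differences change by no more than 1.4 kcal/mol; of 487 pairs with a lower member at B3LYP/def2-SVP, that member is still the lower at B3LYP-D3(BJ)/def2-SVP in 442, the other one in 2, and the call is too close in 43; the pairs counted for the class include this pair.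

Looking ahead to the next pair of this class, estimate the difference at B3LYP-D3(BJ)/def2-SVP by the one at B3LYP/def2-SVP; eight times out of ten the two lie within 1.4 kcal/mol; the lower member stays the lower in 442 of 487 pairs that can be ranked; for a single reaction energy the median shift is 7.7 kcal/mol: at least twice a difference's 0.8 kcal/mol; the counts compare one setting with the other and give no verdict on either level.

This pair: a change of 1.4 kcal/mol in the difference, within the 1.4 kcal/mol that covers eight pairs in ten; the ranking that can be given at B3LYP/def2-SVP, with the methyl member lower, is too close to call at B3LYP-D3(BJ)/def2-SVP.

How often such an estimate holds was counted on some computed cases of the class; for further cases it may hold less often.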